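`CS[C:1](=[S:9])[O:6][C:7]1(C(=O)C(F)(F)F)CC[CH2:3]1`

The bonds H3-S9, H3-C3 and C7-O6 are the ones to be made or broken in `CS[C:1](=[S:9])[O:6][C:7]1(C(=O)C(F)(F)F)CC[CH2:3]1>>CS[C:1]([SH:9])=[O:6].O=C(C(F)(F)F)[C:7]1=[CH:3]CC1`. The step drawn here, read from left to right, is a Chugaev elimination. The reactant, `CS[C:1](=[S:9])[O:6][C:7]1(C(=O)C(F)(F)F)CC[CH2:3]1`, is a single molecule built on a ring of four carbons. C7 is a ring carbon that bears no hydrogen; its two substituents are the oxygen O6 and a ketone carbonyl group that carries a trifluoromethyl group. C3, the ring neighbour of C7, is a methylene carbon and bears H3. O6 links C7 to C1, and C1 bears the doubly bonded sulfur S9 and a methylthio group. H3 passes from C3 to S9: H3-S9 forms and H3-C3 breaks. C7-O6 breaks as well, and the one molecule parts into two. At the saddle point the reacting atoms form a ring of six atoms, and the shape is s-cis: the non-reacting carbonyl group on C7 has its oxygen on the same side of its bond to C7 as the forming double bond C3-C7. In the sulfur-bearing product, `CS[C:1](=[O:6])[SH:9]`, O6-C1 rises to a double bond, C1-S9 drops to a single bond, and S9 now bears the former H3. In the other product, `O=C([C:7]1=[CH:3]CC1)C(F)(F)F`, C3-C7 rises to a double bond, the four-membered ring is now a cyclobutene, and C3 bears one hydrogen. Gas phase, electronic energies, barriers from the reactant at its lowest located minimum; the geometries come from B3LYP-D3(BJ)/def2-SVP. The barrier of this step: 34.7 kcal/mol at B3LYP-D3(BJ)/def2-SVP; 33.5 kcal/mol at B3LYP-D3(BJ)/def2-TZVP; the move, -1.2 kcal/mol. The class's own record, 224 steps computed alike: a median move of -1.6 kcal/mol, eight of ten from -2.6 kcal/mol to -0.9 kcal/mol: this step lies inside that span. Take the barrier at B3LYP-D3(BJ)/def2-SVP of a next step computed alike and add the median of its class; the barrier at B3LYP-D3(BJ)/def2-TZVP should lie within 1.0 kcal/mol of that: no fewer than eight of ten counted steps lay within the allowance. Before anything is added, this step's two barriers stand 1.2 kcal/mol apart; the sum with the median, 33.1 kcal/mol, is 0.4 kcal/mol off, within the allowance. The 224 steps counted do not include this step. B3LYP-D3(BJ)/def2-TZVP puts this step's barrier too low: on the same geometries ωB97M-V/def2-TZVP gives 43.1 kcal/mol.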